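`C[C@]1(Cl)C[C@@H:2]2[C:3](=O)[O:9][C@H:6]1[CH:1]=[CH:5]2`

Start with what the drawing settles. C6 carries the lactone oxygen O9 and stands next to a quaternary carbon bearing a methyl group and a chlorine atom. C2 carries the carbonyl carbon C3 and stands next to a methylene group, which links it to that same quaternary carbon. The alkene carbons C1 and C5 span the two bridgeheads C2 and C6.

The step to be examined is `C[C@]1(Cl)C[C@@H:2]2[C:3](=O)[O:9][C@H:6]1[CH:1]=[CH:5]2>>O=[C:3]=[O:9].C[C@]1(Cl)C[CH:2]=[CH:5][CH:1]=[CH:6]1`.

As drawn, from left to right, this step is a retro-Diels-Alder loss of carbon dioxide from the bicyclic adduct of a 2-pyrone and an alkene.

What must change to reach the right side? C2-C3 and C6-O9 break, and C3 and O9 leave as carbon dioxide, where O9-C3 rises to a double bond. In the ring, C2-C5 and C1-C6 each rise to a double bond, while C5-C1 drops to a single bond.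

What could be said from the structures alone? The forecaster reasoned that both bonds would stretch in one concerted event. It expected the stretching of a carbon-carbon bond and a carbon-oxygen bond to set the height of the barrier. The forecaster thought carbon dioxide and the conjugated diene would be stable products. It expected an exothermic step on those grounds.

A sceptic first wants the terms of any comparison fixed: unless the sentence names something else, read every energy as electronic energy at ωB97M-V/def2-TZVP on geometries from B3LYP-D3(BJ)/def2-SVP in the gas phase and every barrier as measured from the reactant at its lowest located minimum.

So how high is the saddle point? The step faces a barrier that comes to 39.5 kcal/mol above the reactant at its lowest located minimum, in electronic energy at ωB97M-V/def2-TZVP//B3LYP-D3(BJ)/def2-SVP in the gas phase.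

The blind forecast of 30.0 kcal/mol for the barrier in electronic energy above the reactant at its lowest located minimum at ωB97M-V/def2-TZVP//B3LYP-D3(BJ)/def2-SVP in the gas phase proved 9.5 kcal/mol too low.

That figure describes a motionless molecule, so what happens once vibrations enter? Zero-point energy leaves a barrier that comes to 37.0 kcal/mol above the reactant at its lowest located minimum, in electronic energy with zero-point energy at ωB97M-V/def2-TZVP//B3LYP-D3(BJ)/def2-SVP in the gas phase. The next kind of energy brings a barrier that comes to 37.3 kcal/mol above the reactant at its lowest located minimum, in enthalpy at ωB97M-V/def2-TZVP//B3LYP-D3(BJ)/def2-SVP in the gas phase.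

A rate constant needs one further height, the one that weighs heat against disorder between the saddle point and the reactant.

With harmonic modes, the step has a barrier that comes to 36.5 kcal/mol above the reactant at its lowest located minimum, in free energy (harmonic, 1 atm) at ωB97M-V/def2-TZVP//B3LYP-D3(BJ)/def2-SVP in the gas phase. Does the standard state matter? The other choice gives a barrier that comes to 36.5 kcal/mol above the reactant at its lowest located minimum, in free energy (harmonic, 1 M) at ωB97M-V/def2-TZVP//B3LYP-D3(BJ)/def2-SVP in the gas phase. And the treatment of the low modes? Grimme's treatment yields a barrier that comes to 36.6 kcal/mol above the reactant at its lowest located minimum, in free energy (low modes after Grimme, 1 atm) at ωB97M-V/def2-TZVP//B3LYP-D3(BJ)/def2-SVP in the gas phase. Combined with the other standard state, it yields a barrier that comes to 36.6 kcal/mol above the reactant at its lowest located minimum, in free energy (low modes after Grimme, 1 M) at ωB97M-V/def2-TZVP//B3LYP-D3(BJ)/def2-SVP in the gas phase.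

Where does the step lead, and between which points should the balance be drawn? The geometry level shows a reaction energy that comes to -10.6 kcal/mol between the minima at the two ends of the path, in electronic energy at B3LYP-D3(BJ)/def2-SVP in the gas phase. The single-point energies show a reaction energy that comes to -6.8 kcal/mol between the minima at the two ends of the path, in electronic energy at ωB97M-V/def2-TZVP//B3LYP-D3(BJ)/def2-SVP in the gas phase. The separated molecules show a reaction energy that comes to -3.3 kcal/mol between the separate, relaxed molecules of the two sides, in electronic energy at ωB97M-V/def2-TZVP//B3LYP-D3(BJ)/def2-SVP in the gas phase.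

The blind forecast of -20.0 kcal/mol for the reaction energy in electronic energy between the separate, relaxed molecules of the two sides at ωB97M-V/def2-TZVP//B3LYP-D3(BJ)/def2-SVP in the gas phase proved 16.7 kcal/mol too low.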